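`c1ccc([CH:4]=[N+:5]=[N-:8])cc1.[CH:1]#[CH:7]>>c1ccc([C@@H:4]2[N:5]=[N:8][CH:7]=[CH:1]2)cc1`

`CC(C)(C)[CH:4]=[N+:5]=[N-:8].[CH:1]#[CH:7]>>CC(C)(C)[C@@H:4]1[N:5]=[N:8][CH:7]=[CH:1]1`

Read from left to right, both reactions drawn here are of one class: each is a 1,3-dipolar cycloaddition of a diazo compound to an alkyne.

One group separates the two structures: C4 carries a phenyl ring in the phenyl member and a tert-butyl group in the tert-butyl member. Everything else in the drawings is shared. Each diazo compound has a chain of three atoms, C4, N5 and N8, and C4 also holds one hydrogen besides the group. N5 bears a formal positive charge, N8 a formal negative charge. The partner in both reactions is ethyne: C1 and C7 joined by a triple bond, with one hydrogen on each.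

Two bonds form, C4-C1 and N8-C7, and no bond breaks. C4-N5 drops to a single bond, and C1-C7 goes from a triple to a double bond. N5-N8 is drawn double on both sides. The changed group sits directly on C4, a reacting atom that gains a bond. Each product is a neutral five-membered ring of C4, N5, N8, C7 and C1. Its C4 is a stereocentre with four single bonds: to N5, to C1, to hydrogen and to the phenyl or tert-butyl group.

Both kinds of energy rest on the geometries computed at B3LYP-D3(BJ)/def2-SVP, and the harmonic frequencies are computed there too; two barriers that lie 1.0 kcal/mol or less apart count as too close to call; the level and the medium stay the same throughout: B3LYP-D3(BJ)/def2-SVP, in the gas phase; either member's barrier starts from the separated molecules; zero-point-corrected means that the zero-point energy of the harmonic vibrations is added to the electronic energy. For the phenyl member the barrier in electronic energy is 12.6 kcal/mol, for the tert-butyl member it is 9.8 kcal/mol, a gap of 2.8 kcal/mol with the tert-butyl member as the lower. In the zero-point-corrected energy, the phenyl member has a barrier of 13.7 kcal/mol and the tert-butyl member one of 11.0 kcal/mol, a gap of 2.7 kcal/mol with the tert-butyl member as the lower. From electronic energy to the zero-point-corrected energy the phenyl member's barrier moves by +1.1 kcal/mol and the tert-butyl member's by +1.2 kcal/mol; with its sign, as the tert-butyl member's barrier less the phenyl member's, the gap reads -2.8 kcal/mol and then -2.7 kcal/mol: a move of 0.1 kcal/mol. Over 327 counted pairs, made of 313 reactions of this class, the same change of the kind of energy moves a barrier by 1.1 kcal/mol in the median and a pair's gap by 0.2 kcal/mol, sizes without sign; eight of ten gaps move by 0.3 kcal/mol or less; the order that is called in electronic energy, in 226 pairs, stands in the zero-point-corrected energy in 219, is turned round in none and is too close to call in 7; this pair is among those counted. If a further pair of this class is in question, the gap in electronic energy stands for the gap in the zero-point-corrected energy, give or take 0.3 kcal/mol in eight cases of ten; a barrier by itself moves by 1.1 kcal/mol in the median, at least twice as far as a gap (0.2 kcal/mol); what is counted is what the change of the kind of energy does to a pair's gap, not the error of the harmonic treatment. This pair's gap moves by 0.1 kcal/mol, within the allowance of 0.3 kcal/mol; the order of the two holds, with the tert-butyl member the lower in electronic energy as in the zero-point-corrected energy.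

How often such an estimate holds was counted on some computed cases of the class; for further cases it may hold less often.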